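Note to self on one rearrangement, as drawn in `C/[C:9]([O:1][CH:4]=O)=[C:7](/C)N>>C[C:9](=[O:1])[C:7](C)(N)[CH:4]=O`: C7 carries a methyl group and an amino group, C9 carries a methyl group and the oxygen O1, and O1 carries the formyl carbon C4. A carbon-carbon bond forms, a carbon-oxygen bond breaks, a carbon-oxygen single bond becomes a double bond and a carbon-carbon double bond becomes a single bond: this step and the other members of its class, steps that start from one molecule, taken from a public data set and computed anew, share this pattern of bonds. The sorting looks at the changing bonds and at which of them share an atom, at nothing beyond in the molecule; the members hold up to 10 non-hydrogen atoms.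

The reactant is an open-chain formate ester of an enol, and the amino group on C7 makes the same alkene an enamine. C7 and C9 are the two alkene carbons, with nitrogen on one end and oxygen on the other. C4 bears a hydrogen and a doubly bonded oxygen, and O1 is its one link to the rest of the molecule. In this step C4-O1 breaks and the new bond C7-C4 forms, which hands the formyl group from oxygen to carbon. C9-O1 rises to a double bond and C9-C7 drops to a single bond. At the saddle point C4, O1, C9 and C7 form a ring of four atoms. The product is an amino ketone that also holds an aldehyde: C9 is now the ketone carbon, and C7 now bears the formyl group as well as its amino and methyl groups.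

The geometries come from B3LYP-D3(BJ)/def2-SVP; the barriers, electronic energies in the gas phase, count from the minimum at the reactant end of the path. This step's barrier is 47.7 kcal/mol at M06-2X/def2-TZVP and 45.2 kcal/mol at ωB97M-V/def2-TZVP: it moves by -2.5 kcal/mol. Among the 82 steps of its class computed alike the median move is -3.0 kcal/mol; between -3.8 kcal/mol and -1.1 kcal/mol lie eight of ten: this step lies inside that span. An estimate for a next step of the class computed alike: its barrier at M06-2X/def2-TZVP and the class's median on top, 1.9 kcal/mol either way, for the barrier at ωB97M-V/def2-TZVP; eight of ten or more of the counted steps bear that out. This step's own barriers, 47.7 kcal/mol at M06-2X/def2-TZVP and 45.2 kcal/mol at ωB97M-V/def2-TZVP, differ by 2.5 kcal/mol; the sum with the median, 44.7 kcal/mol, is 0.5 kcal/mol off, within the allowance. This step is one of the 82 steps counted.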